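Exam question: for the step `c1[c:5]c(c(/N=N/c2ccc(S(=O)(=O)N)cc2)cc1C(=O)/C=C/c1c(OC)cc(OC)cc1)OC[CH:1]=[CH2:2]>>[CH2:2]1[c:5]2cc(cc(c2OC[CH:1]1)/N=N/c1ccc(cc1)S(N)(=O)=O)C(=O)/C=C/c1ccc(cc1OC)OC`, name the bonds that change, describe the transition state and give the energy of the step.

How close do C5 and C2 stand at the saddle point, and how high does the barrier lie?

The step is an attack of an aryl radical on an allyl group that closes a six-membered ring.

In the reactant, C5 is the ring carbon that carries the unpaired electron and no hydrogen. One neighbour of C5 is a ring carbon with a hydrogen. The other neighbour bears the ether oxygen, and that oxygen is joined through a methylene group to C1, the inner carbon of the alkene, with C2 as its terminal methylene. The azo group stands on the next ring carbon beyond the oxygen-bearing one, and the ketone carbon stands para to the oxygen.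

The one new bond is C2-C5, and as drawn no bond breaks. C2-C1 drops to a single bond. In the product the unpaired electron sits on C1, in a new ring made of C5, C2, C1, the methylene carbon, the oxygen and the oxygen-bearing ring carbon.

How long is the forming bond at the transition state, and how much has C2-C1 stretched? The alkene has C2-C1 at 1.32 Å at the start of the path. The transition state has C2-C5 measuring 2.31 Å in the transition state and C2-C1 measuring 1.34 Å in the transition state. The product has a C2-C5 length of 1.51 Å at the product end and C2-C1 measuring 1.48 Å at the end of the path.

Now the energy: barriers start from the starting minimum, as gas-phase electronic energy. Both energies and geometries rest on a neural network potential, OrbMol v2.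

How high is the climb, and where does the step come out? The ring closure has a barrier that comes to 8.5 kcal/mol. For the whole step the calculation finds a reaction energy of -36.9 kcal/mol between the path's two minima. The barrier rests on a single starting conformer. The potential was trained to match ωB97M-V in def2-TZVPD.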